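We put the reaction on the board: `O([C@H]([C@@H]([N:2](C(C)C)CCC[CH2:9][Br:4])c1ccccc1)CO)Cc1ccccc1>>CC([N+:2]1(CCC[CH2:9]1)[C@@H](c1ccccc1)[C@@H](OCc1ccccc1)CO)C.[Br-:4]`. The forecaster reasoned that the lone pair on N2 should attack C9 from behind the carbon-bromine bond. The change drawn is a ring closure in which an amine drives out bromide from its own chain. The reactant as drawn is neutral. The product as drawn holds a five-membered ring with a formal positive charge on its nitrogen, and the other product is bromide with a formal negative charge.

Let us stay with the forecaster for a moment. The forecaster reasoned that this charge separation should be costly in the gas phase. The forecaster argued that only the attraction within the incipient ion pair would help. That should mean a late transition state, with much of the charge on bromine. The forecaster judged the ring closure favourable, since the tether should keep the nitrogen close to C9. The nitrogen should be a fairly good donor. The isopropyl group and the branched benzylic carbon should add to the barrier. The hydroxyl group and the aromatic rings might ease the departure of bromide through weak contacts, if the chain can fold suitably. The forecaster concluded with one figure for the barrier and one length for each changing bond. C9-Br4 should be strongly stretched. N2-C9 should be clearly longer than the final bond, though a late transition state would bring it fairly close.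

Now we turn to the calculation. The neural network potential OrbMol v2 gave both energies and geometries. Gas-phase free energy (Grimme's treatment of low modes, at 298 K and 1 atm) is meant, measured from the starting minimum. For this ring closure we arrive at a barrier that comes to 25.6 kcal/mol. The blind guess of 23.0 kcal/mol for the barrier was 2.6 kcal/mol too low. The balance of the step comes out as a reaction energy of -0.2 kcal/mol between the path's two minima, with the products still together as an ion pair. The barrier rests on one initial conformer.

On to the geometry, and we take the bond to bromine. The optimised reactant has a C9-Br4 distance of 1.95 Å at the path's reactant end. Over at the saddle point we read a C9-Br4 distance of 2.46 Å in the transition state. The forecast of 2.60 Å for C9-Br4 lay 0.14 Å too long.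

Wiberg bond orders are those of GFN2-xTB. The transition state carries a bond order of 0.28 for N2-C9 at the saddle and a bond order of 0.59 for C9-Br4. These bond orders put the saddle earlier than the late transition state that the forecaster expected.

One distance remains on our board, N2-C9. In the product the calculation shows N2-C9 at 1.53 Å at the product end of the path. The saddle point shows N2-C9 of length 2.12 Å at the saddle. The forecast of 2.08 Å for N2-C9 was 0.04 Å too short. The potential approximates ωB97M-V/def2-TZVPD.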